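Trust nothing that has not been drawn, and begin at the reactant end with the drawing itself: `O=C(C(F)(F)F)[C:7]#[N+:9][S-:2].C/[N:1]=[CH:8]/CC(F)F>>C[N:1]1[S:2][N:9]=[C:7](C(=O)C(F)(F)F)[C@@H:8]1CC(F)F`. As drawn, from left to right, this step is a 1,3-dipolar cycloaddition of a nitrile sulfide to an imine. This way round is computed here as a rival to the other one; whether partners of these two kinds take it in an experiment is not said here.

Read the left side atom by atom. In `O=C(C(F)(F)F)[C:7]#[N+:9][S-:2]`, C7 is triple-bonded to N9 and N9 is bonded to S2; N9 carries the positive formal charge and S2 the negative one. C7 also bears a carbonyl carbon, and that carbonyl carbon bears a trifluoromethyl group. In `C/[N:1]=[CH:8]/CC(F)F`, N1 is double-bonded to C8. N1 bears a methyl group, and C8 bears a hydrogen and a methylene group that leads on to a difluoromethyl end.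

Now check the right side against this. The product as drawn holds a five-membered ring. Going round it, the atoms run N1, S2, N9, C7, C8. Two bonds form, C7-C8 and S2-N1. C8-N1 drops to a single bond. C7-N9 is drawn triple on the left and double on the right. Both formal charges are gone from the right side. The carbonyl group on C7 and the chain on C8 appear on the right as they stood on the left, and C8 keeps its hydrogen.

The yardsticks need naming. Here barriers are counted from the complex of the two partners; unless something else is named they are given in electronic energy, in the gas phase, at B3LYP-D3(BJ)/def2-SVP. Likewise, bond orders are Wiberg bond orders in the IAO basis.

The drawing demands contact between C7 and C8, and between S2 and N1. How far apart does the calculation put each pair on the reactant side of the path? At 3% of the stretch of the path in which the bonds change the electronic energy at B3LYP-D3(BJ)/def2-SVP in the gas phase is 9.7 kcal/mol above the complex of the two partners, with C7-C8 at 2.54 Å (bond order 0.06), S2-N1 at 2.96 Å (0.05).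

Turn to the same four atoms at the saddle point. Where does the transition state lie? The transition state comes at 38% of the stretch of the path in which the bonds change. How high does it stand? The calculation gives a 16.1 kcal/mol barrier in electronic energy above the complex of the two partners at B3LYP-D3(BJ)/def2-SVP in the gas phase. Beside that stands an 18.2 kcal/mol barrier in electronic energy above the complex of the two partners at ωB97M-V/def2-TZVP//B3LYP-D3(BJ)/def2-SVP in the gas phase. And how far have the bond changes come at that point? Judged by how far the bond changes have come at the transition state, 32% on average (under 40% early, over 60% late), the transition state is early; the per cent of the stretch says where it lies on the way, which is another measure. The path has a single stage.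

A sceptic goes back to the same two contacts, C7-C8 and S2-N1. What do they look like on the product side of the saddle point? At 77% of the stretch of the path in which the bonds change the electronic energy at B3LYP-D3(BJ)/def2-SVP in the gas phase is 2.7 kcal/mol below the complex of the two partners, with C7-C8 at 1.59 Å (bond order 0.90), S2-N1 at 2.30 Å (0.71). Mind the rest: at 77% of that stretch the path is not yet at its end: the energy there lies 22.0 kcal/mol above the minimum at the product end of the path. For the step as drawn, the calculation finds a -24.7 kcal/mol reaction energy in electronic energy between the minima at the two ends of the path at B3LYP-D3(BJ)/def2-SVP in the gas phase. B3LYP-D3(BJ)/def2-SVP puts this step's reaction energy too high: on the same geometries ωB97M-V/def2-TZVP gives -38.8 kcal/mol.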